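Given `FC(F)(F)[C:2]#[CH:8].C[BH:5]C>>C[B:5](C)/[CH:8]=[CH:2]/C(F)(F)F`, which bonds have to be made and broken, between which atoms, and what stands on each side of the step? As drawn, from left to right, this step is a hydroboration of an alkyne by a free monomeric borane, boron and hydrogen adding to one side over four centres. The bonds to be made are C8-B5 and C2-H5, and the bond to be broken is B5-H5. The left side holds two molecules. One is `[CH:8]#[C:2]C(F)(F)F`, an alkyne whose triple bond joins C2 to C8: C8 is the terminal carbon and bears its own hydrogen, while C2 bears the trifluoromethyl group. The other is `C[BH:5]C`, dimethylborane, in which B5 carries two methyl groups and H5. The right side holds one molecule, `C[B:5](C)/[CH:8]=[CH:2]/C(F)(F)F`. There B5 is attached to C8 and the former H5 to C2, one new bond at each end of the former triple bond. C8-C2 is drawn triple on the left and double on the right. Across that double bond, as drawn, B5 and the trifluoromethyl group stand on opposite sides, and B5 and H5 stand on the same side. Everything here is at B3LYP-D3(BJ)/def2-SVP in the gas phase, the geometries and harmonic frequencies too; throughout this class two molecules become one; each reaction energy is the difference between the separate, relaxed molecules of the two sides: what the product side has, less what the reactant side has; each species counts as an ideal gas at 1 atm, 298.15 K. In electronic energy the reaction energy is -61.6 kcal/mol, in free energy -48.6 kcal/mol: this step's correction comes to +13.0 kcal/mol. +9.1 kcal/mol is the entropy term by itself: two freely moving molecules have become one, which trades translation and rotation for vibration; the rest of the correction, +3.9 kcal/mol, is zero-point energy and thermal enthalpy. Class aside, over 22,021 computed steps in which two molecules become one, none larger than 28 non-hydrogen atoms, the median correction is +18.1 kcal/mol, four in five from +16.1 kcal/mol to +19.7 kcal/mol; without a class to go by, the estimate is the electronic reaction energy plus 18.1 kcal/mol, give or take 2.0 kcal/mol. The margin is too narrow for some kinds of joining, though, whose correction is only about 15 kcal/mol. In this one class 104 steps are counted: median correction +15.4 kcal/mol, four fifths of them between +13.8 kcal/mol and +16.6 kcal/mol; this step lies under that range. The class's rule gives a further step's reaction energy in free energy as its electronic reaction energy plus 15.4 kcal/mol, give or take 1.6 kcal/mol, that range's farthest reach from its median; what the margin covers is the correction's spread, not the error of a reaction energy. This step by the coarser rule: -43.5 kcal/mol, against -48.6 kcal/mol from the calculation, a gap of 5.1 kcal/mol, outside that rule's margin of 2.0 kcal/mol. The class's rule on this step: -61.6 kcal/mol plus 15.4 kcal/mol gives -46.2 kcal/mol, 2.4 kcal/mol from the computed -48.6 kcal/mol, outside the class's margin of 1.6 kcal/mol; here the class's rule comes nearer.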